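Question: for the hydrogen shift that turns `C[NH:1][c:9]1[cH:6][cH:2][nH][n:8]1` into `CN=C1C[CH+]N[N-]1`, follow the bond changes along the computed path and give the barrier.

Two bonds carry the event. C6-H1 forms and N1-H1 breaks. The labelled reaction is `C[NH:1][c:9]1[n:8][nH][cH:2][cH:6]1>>C[N:1]=[C:9]1[N-:8]N[CH+:2][CH2:6]1`. In the reactant `C[NH:1][c:9]1[n:8][nH][cH:2][cH:6]1`, N1 is the nitrogen outside the five-membered ring; it holds a methyl group and H1 and is attached to the ring carbon C9. C9 has two ring neighbours, the nitrogen N8 and the carbon C6, and C6 is joined in turn to C2. The hydrogen therefore leaves an atom that is bonded to C9 and arrives at another atom that is bonded to C9. At the transition state, N1, H1, C6 and C9 make up a ring of four atoms.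

The drawn structures show what goes along with the transfer. N1-C9 rises to a double bond. C6 takes up a second hydrogen and becomes a saturated carbon in the product `C[N:1]=[C:9]1[N-:8]N[CH+:2][CH2:6]1`, where N8 is drawn with a negative charge and C2 with a positive charge.

Three questions are open. How are the two bonds to H1 placed against each other along the path? Where on the path does the transition state lie? How high is the barrier?

Two conventions come before any number. For the energies, unless something else is named, an energy here is an electronic energy at B3LYP-D3(BJ)/def2-SVP in the gas phase, and a barrier is counted from the minimum at the reactant end of the path. For the bonds, bond orders are Wiberg bond orders in the IAO basis.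

The walk starts on the reactant side, and the thing to look at is H1 between its two partners: its distance to N1, which still holds it, and its distance to C6. There, 27% into the stretch of the path in which the bonds change, the electronic energy at B3LYP-D3(BJ)/def2-SVP in the gas phase stands at 74.0 kcal/mol above the minimum at the reactant end of the path; C6-H1 is 1.64 Å long (bond order 0.15), N1-H1 is 1.23 Å long (0.69).

Does the path have any resting place between the two ends? As to its shape, the path runs in one stage.

The next matter is the point at which each of the two bonds to H1 passes the middle of its own change. For the bond being given up, N1-H1 is half changed at 45% of the stretch of the path in which the bonds change. For the new bond, C6-H1 is half changed at 53% of that stretch.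

Now the position of the top. In the calculation, the transition state comes at 52% of that stretch, and judged by how far the bond changes have come, the transition state is central.

Beyond the top, the same two distances are read again, now with H1 on the side of C6. On this product side, 74% into the stretch of the path in which the bonds change, the electronic energy at B3LYP-D3(BJ)/def2-SVP in the gas phase stands at 79.6 kcal/mol above the minimum at the reactant end of the path; C6-H1 is 1.22 Å long (bond order 0.71), N1-H1 is 1.68 Å long (0.15).

That leaves the height of the barrier. The path itself has a barrier in electronic energy above the minimum at the reactant end of the path at B3LYP-D3(BJ)/def2-SVP in the gas phase that comes to 88.7 kcal/mol. On the same geometries, the second level of theory yields a barrier in electronic energy above the minimum at the reactant end of the path at ωB97M-V/def2-TZVP//B3LYP-D3(BJ)/def2-SVP in the gas phase that comes to 92.0 kcal/mol.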